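Start with the two molecules as drawn. In `COC(=O)C[N+:7](=[CH2:9])[O-:1]`, N7 carries a formal positive charge, is doubly bonded to the methylene carbon C9, and holds the negatively charged O1; its third substituent is a methylene group that leads to a methyl ester. In `N#CC[CH:4]=[CH2:5]`, the double bond C4-C5 ends in the unsubstituted C5, while C4 bears a methylene group with a cyano group on it.

What has to happen to reach `COC(=O)C[N:7]1[CH2:9][C@@H:4](CC#N)[CH2:5][O:1]1`? C9-C4 forms and O1-C5 forms, C9-N7 drops to a single bond, and C4-C5 drops to a single bond. The product holds a ring of five atoms, with the cyanomethyl group on C4. At the transition state the reacting atoms form a ring of five atoms, in the exo arrangement.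

How high is the saddle point? That question has several answers, and a convention is needed for the opening one: what follows is electronic energy at ωB97M-V/def2-TZVP on geometries from B3LYP-D3(BJ)/def2-SVP in the gas phase wherever nothing else is named, with each barrier counted from the separated molecules. Under this convention the reaction has an 11.5 kcal/mol barrier in electronic energy above the separated molecules at ωB97M-V/def2-TZVP//B3LYP-D3(BJ)/def2-SVP in the gas phase.

What does the vibrational ground state add? With it the result is a 13.3 kcal/mol barrier in electronic energy with zero-point energy above the separated molecules at ωB97M-V/def2-TZVP//B3LYP-D3(BJ)/def2-SVP in the gas phase. And the thermal terms? They lead to a 12.5 kcal/mol barrier in enthalpy above the separated molecules at ωB97M-V/def2-TZVP//B3LYP-D3(BJ)/def2-SVP in the gas phase.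

What becomes of the number as a free energy? Here the computed value is a 26.4 kcal/mol barrier in free energy (harmonic, 1 atm) above the separated molecules at ωB97M-V/def2-TZVP//B3LYP-D3(BJ)/def2-SVP in the gas phase. On the geometry's own level, going from electronic energy to free energy (harmonic, 1 atm) at B3LYP-D3(BJ)/def2-SVP in the gas phase raises the barrier, counted from the separated molecules, by 14.9 kcal/mol.

Does the handling of the soft vibrations matter? Treated the other way, they yield a 27.1 kcal/mol barrier in free energy (low modes after Grimme, 1 atm) above the separated molecules at ωB97M-V/def2-TZVP//B3LYP-D3(BJ)/def2-SVP in the gas phase.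

Which concentration is meant? The standard state of a free energy for dissolved species is a reference concentration of one mole per litre for every species, in place of the reference pressure used for a gas.

What do other methods say of the same geometries? Side by side, with the saddle point and the minima on both sides kept as optimised at B3LYP-D3(BJ)/def2-SVP, the barrier in electronic energy above the separated molecules in the gas phase comes to 5.6 kcal/mol at B3LYP-D3(BJ)/def2-SVP, 10.7 kcal/mol at B3LYP-D3(BJ)/def2-TZVP, 8.6 kcal/mol at ωB97X-D/def2-SVP and 11.5 kcal/mol at ωB97M-V/def2-TZVP. Taken singly, going from B3LYP-D3(BJ)/def2-SVP to B3LYP-D3(BJ)/def2-TZVP//B3LYP-D3(BJ)/def2-SVP, in electronic energy in the gas phase, raises the barrier, counted from the separated molecules, by 5.0 kcal/mol. Likewise, going from B3LYP-D3(BJ)/def2-SVP to ωB97X-D/def2-SVP//B3LYP-D3(BJ)/def2-SVP, in electronic energy in the gas phase, raises the barrier, counted from the separated molecules, by 2.9 kcal/mol.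

What does a surrounding medium do? For the one solvent, going from the gas phase to the SMD (solvation model based on density) continuum model of toluene at B3LYP-D3(BJ)/def2-SVP, in electronic energy, raises the barrier, counted from the separated molecules, by 2.0 kcal/mol. For the other, going from the gas phase to the SMD (solvation model based on density) continuum model of acetonitrile at B3LYP-D3(BJ)/def2-SVP, in electronic energy, raises the barrier, counted from the separated molecules, by 3.3 kcal/mol.

Which figure, then, joins the soft-mode treatment to the molar reference? The calculation arrives at a 25.2 kcal/mol barrier in free energy (low modes after Grimme, 1 M) above the separated molecules at ωB97M-V/def2-TZVP//B3LYP-D3(BJ)/def2-SVP in the gas phase.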